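Before any energy is quoted, what do the drawn structures alone say? The reactant `C/[C:7]([C:9](N)=[CH2:3])=[C:6](\C)N` is an open chain of four reacting carbons, C3, C9, C7 and C6. C3 is a terminal methylene end. C9 bears an amino group, C7 a methyl group, and C6 both a methyl and an amino group. In the product `C[C:7]1=[C:9](N)[CH2:3][C:6]1(C)N` the chain ends are joined: C6-C3 forms. C7-C6 drops to a single bond, C7-C9 rises to a double bond, and C9-C3 drops to a single bond. At the saddle point the reacting atoms form a ring of four atoms.

A sceptic asks at once what a barrier for this step refers to. The convention has to be fixed: unless something else is named, an energy here is an electronic energy at B3LYP-D3(BJ)/def2-SVP in the gas phase, and a barrier is counted from the minimum at the reactant end of the path. The saddle point and the minima on both sides of it were optimised at that level, and every other level is a single point on those geometries.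

How high is the climb at the geometry's own level? The calculation gives a 47.5 kcal/mol barrier in electronic energy above the minimum at the reactant end of the path at B3LYP-D3(BJ)/def2-SVP in the gas phase. And where does the path end? The calculation gives a reaction energy of 9.0 kcal/mol in electronic energy between the minima at the two ends of the path at B3LYP-D3(BJ)/def2-SVP in the gas phase.

What happens to the number when the dispersion term is left out of the same functional and basis set? The calculation then gives a 47.5 kcal/mol barrier in electronic energy above the minimum at the reactant end of the path at B3LYP/def2-SVP//B3LYP-D3(BJ)/def2-SVP in the gas phase. For the term itself, at B3LYP-D3(BJ)/def2-SVP, in electronic energy, the D3(BJ) dispersion term moves the barrier, counted from the minimum at the reactant end of the path, by 0.1 kcal/mol, which counts as about the same. The closure comes with a reaction energy of 8.3 kcal/mol in electronic energy between the minima at the two ends of the path at B3LYP/def2-SVP//B3LYP-D3(BJ)/def2-SVP in the gas phase.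

What does the other functional, with its other basis set, make of the same saddle point? The calculation gives a 50.1 kcal/mol barrier in electronic energy above the minimum at the reactant end of the path at M06-2X/def2-TZVP//B3LYP-D3(BJ)/def2-SVP in the gas phase. For the closure it gives a reaction energy of 7.8 kcal/mol in electronic energy between the minima at the two ends of the path at M06-2X/def2-TZVP//B3LYP-D3(BJ)/def2-SVP in the gas phase. How far does the barrier move against the geometry's own level? Going from B3LYP-D3(BJ)/def2-SVP to M06-2X/def2-TZVP//B3LYP-D3(BJ)/def2-SVP, in electronic energy in the gas phase, raises the barrier, counted from the minimum at the reactant end of the path, by 2.6 kcal/mol.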